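The forecaster's first thought on seeing the structures was that nitrous oxide would be a very poor dipole. The step as drawn: `[N-:4]=[N+:5]=[O:6].c1cc(C[C:7]#[CH:3])co1>>c1cc(C[c:7]2[o:6][n:5][n:4][cH:3]2)co1`. As drawn, from left to right, this step is a 1,3-dipolar cycloaddition of nitrous oxide to an alkyne. For the labels, partner A is `[N-:4]=[N+:5]=[O:6]`, which bears N4, N5 and O6, and partner B is `[CH:3]#[C:7]Cc1ccoc1`, which bears C3 and C7.

Reading the drawing before anything else: N4 is the end nitrogen and carries the formal negative charge, N5 is the middle nitrogen with the formal positive charge, and O6 is the oxygen end. C3 is the alkyne carbon that bears hydrogen. C7 is the inner alkyne carbon, tied through a methylene group to the furan ring. Two bonds form, O6-C7 and N4-C3. The new ring runs C7, O6, N5, N4, C3 and back to C7, five atoms in all.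

The forecaster thought that bending a stable, linear molecule into the ring-closing geometry would cost a great deal. It assumed the terminal alkyne to be only moderately activated. It reasoned that the methylene would insulate the furan from the triple bond, and it judged the furan an inert spectator. Two molecules combining should also lose translational and rotational entropy, which would add to the free-energy cost. The forecaster concluded that the barrier would be high.

For the geometry, the forecaster expected two clearly unequal forming bonds. It took N4 for the more nucleophilic end of the dipole, probably a mistake, since in nitrous oxide that is usually the oxygen. It took C3 for the more electrophilic alkyne carbon, probably also a mistake, since the terminal carbon of an alkyl-substituted alkyne is usually the more nucleophilic one; on those premises, N4-C3 should be the shorter forming bond at the saddle point. The forecaster thought oxygen a weaker bond former, and it expected O6-C7 to stay the longer one. It reasoned that a high barrier would pull the transition state toward the product. It also reasoned that the forming bonds would stay short of their final lengths. It concluded that the transition state would be central.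

That leaves three things to check: how high, how long, how far along.

Now the calculation. The path runs in one stage. The saddle point has a single imaginary frequency of 488i cm-1, and its reacting atoms form a ring of five atoms. For the energies, the level is ωB97X-D/def2-TZVP//B3LYP-D3(BJ)/def2-SVP in the gas phase, the energies are given in free energy (low modes after Grimme, 1 atm) and a barrier is counted from the separated molecules, unless something else is named.

Begin with what the two partners pay and what they get back. At the saddle point, the 29.7 kcal/mol of electronic energy to distort partner A, the 8.4 kcal/mol of electronic energy to distort partner B and the electronic interaction energy of -16.0 kcal/mol between them add up to the barrier of 22.1 kcal/mol in electronic energy above the separated molecules at B3LYP-D3(BJ)/def2-SVP in the gas phase. The electronic distortion energy of partner B at B3LYP-D3(BJ)/def2-SVP in the gas phase, 8.4 kcal/mol, is smaller than that of partner A, 29.7 kcal/mol.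

Turning to free energy, the calculation gives a 41.7 kcal/mol barrier above the separated molecules, in free energy (low modes after Grimme, 1 atm) at ωB97X-D/def2-TZVP//B3LYP-D3(BJ)/def2-SVP in the gas phase. The blind forecast of 36.0 kcal/mol for the barrier in free energy (low modes after Grimme, 1 atm) above the separated molecules at ωB97X-D/def2-TZVP//B3LYP-D3(BJ)/def2-SVP in the gas phase turned out 5.7 kcal/mol too low. Past the saddle point lies a reaction energy that comes to -30.0 kcal/mol between the separate, relaxed molecules of the two sides, in free energy (low modes after Grimme, 1 atm) at ωB97X-D/def2-TZVP//B3LYP-D3(BJ)/def2-SVP in the gas phase.

Next, the geometry of the saddle point, one forming bond at a time. The optimised structure has O6-C7 measuring 2.17 Å at the transition state. The forecast of 2.32 Å for O6-C7 turned out 0.15 Å too long, which counts as a hit. The partner bond on the nitrogen side is N4-C3 measuring 2.02 Å. The forecast of 2.12 Å for N4-C3 turned out 0.10 Å too long, which counts as a hit. For reference, the ring in the finished molecule has O6-C7 measuring 1.33 Å at the product end of the path and N4-C3 measuring 1.37 Å.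

Before going on to electrons, a convention to keep straight: by bond order is meant the Wiberg bond order in the IAO basis, by charge the IAO charge, at B3LYP-D3(BJ)/def2-SVP. What do the orbitals offer? The gap from the HOMO of partner B to the LUMO of partner A at B3LYP-D3(BJ)/def2-SVP, 5.9 eV, is smaller than the gap from the HOMO of partner A to the LUMO of partner B at B3LYP-D3(BJ)/def2-SVP, 9.5 eV. On the charge side, partner A has taken up 0.11 e of charge at the transition state, and partner B has given up 0.11 e of charge at the transition state.

The bonds of the old framework come next, at the same saddle point: O6-N5 with a bond order of 1.43 at the transition state, N5-N4 with a bond order of 2.12 and C7-C3 with a bond order of 2.48. The new bonds stand at O6-C7 with a bond order of 0.26 and N4-C3 with a bond order of 0.39. In the imaginary mode, O6-C7 makes up 37% of the stretching of the two forming bonds in the imaginary mode, and N4-C3 makes up 63% of the stretching of the two forming bonds in the imaginary mode.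

Last question from the list: how far along is the whole event? O6-C7 has covered 22% of the way to its product bond order at the transition state, and N4-C3 has covered 31% of the way to its product bond order. On average the two forming bonds stand at 26% of their change in bond order, with a synchronicity of 0.83 at the transition state. The blind forecast that the transition state would be central does not hold: the saddle point is early.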